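What could a forecaster know before any calculation, and what could it not? It was shown the structures, the bonds that change, the level and the medium. Every number of the calculation stayed hidden from it. The drawing comes first: `N#C[C:5]1=[CH:9][CH:7]=[CH:6]C1.C[C:1]#[C:2]C#N>>C[C:1]1=[C:2](C#N)[C@@:5]2(C#N)C[C@@H:6]1[CH:7]=[CH:9]2`. As drawn, from left to right, this step is a Diels-Alder reaction with an alkyne as the dienophile. Partner A is `N#C[C:5]1=[CH:9][CH:7]=[CH:6]C1`, which bears C5, C6, C7 and C9, and partner B is `C[C:1]#[C:2]C#N`, which bears C1 and C2.

What can be read off this drawing by anyone? In partner A the five-membered ring has C5-C9 and C7-C6 drawn double and C9-C7 drawn single, and one methylene links C5 to C6. A cyano group stands on C5. In partner B a methyl group stands on C1 and a cyano group on C2. Two bonds form, C5-C2 and C6-C1. C5-C9 drops to a single bond, C7-C6 drops to a single bond, C2-C1 drops from a triple to a double bond, and C9-C7 rises to a double bond. The methylene ends up as the one-carbon bridge of a bicyclic product.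

From there the forecaster had to argue. The forecaster reasoned that the cyano group on C5 would drain electron density from that end of the diene. It reasoned that C6 would then be the reactive end. The forecaster reasoned that the acceptor character of the alkyne would gather at C1, the carbon remote from its cyano group. The forecaster argued that C5-C2 should trail as the weaker contact between two cyano-bearing carbons. The forecaster judged that C6-C1 would be the shorter contact and that C5-C2 would be the longer one. The forecaster reasoned that one long contact beside one moderately formed contact would put the transition state in the middle of the path. On the height of the barrier, the forecaster thought that the ring diene should be a good partner and that the cyano alkyne should be a decent one. It reasoned that the cyano group on the diene should count against that diene. It thought that the methyl group should blunt the alkyne and that alkynes should be slower partners than alkenes. The forecaster judged that these opposing effects would settle on one value for the barrier.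

What has to be established first? The geometry: how close do the reacting carbons stand at the saddle point? The calculation has C5-C2 at 2.51 Å at the transition state. The forecast of 2.45 Å for C5-C2 was 0.06 Å too short, which counts as a hit. For the other contact, the optimised structure has C6-C1 at 2.04 Å. The forecast of 2.15 Å for C6-C1 was 0.11 Å too long, which counts as a hit.

A distance means little until it has a yardstick. The yardstick here is C5-C2 at 1.56 Å at the product end of the path and C6-C1 at 1.54 Å.

Are distances enough, though? They leave open how much bond exists at each contact, and that needs another measure. Bond orders are Wiberg bond orders in the IAO basis and charges are IAO charges, at B3LYP-D3(BJ)/def2-SVP. The two new contacts carry a C5-C2 bond order of 0.21 at the transition state and a C6-C1 bond order of 0.43. What of the ring of partner A? Its three bonds in question carry a C9-C7 bond order of 1.41, a C5-C9 bond order of 1.43 and a C7-C6 bond order of 1.38. The triple bond of partner B carries a C2-C1 bond order of 2.24.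

Does the path pause anywhere on its way? The path runs in one stage, and along the path C6-C1 changes before C5-C2. How far has each contact come at the saddle point? C5-C2 stands at 22% of its change in bond order at the transition state, and C6-C1 stands at 44% of its change in bond order. On average the two forming bonds stand at 33% of their change in bond order. The blind forecast that the transition state would be central does not hold: the transition state is early.

Which partner supplies charge to which? The frontier orbitals are one place to ask. Partner A has the HOMO of partner A at -6.7 eV at B3LYP-D3(BJ)/def2-SVP and the LUMO of partner A at -1.9 eV at B3LYP-D3(BJ)/def2-SVP. Partner B has the HOMO of partner B at -8.0 eV at B3LYP-D3(BJ)/def2-SVP and the LUMO of partner B at -1.2 eV at B3LYP-D3(BJ)/def2-SVP. The gap from the HOMO of partner A to the LUMO of partner B at B3LYP-D3(BJ)/def2-SVP, 5.5 eV, is smaller than the gap from the HOMO of partner B to the LUMO of partner A at B3LYP-D3(BJ)/def2-SVP, 6.0 eV. How much charge crosses between the two by the saddle point? Partner A has given up 0.10 e of charge at the transition state, and partner B has taken up 0.10 e of charge at the transition state.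

Only now do energies come in, and a sceptic will want to know what each one refers to. Unless something else is named, an energy here is an electronic energy at ωB97M-V/def2-TZVP on geometries from B3LYP-D3(BJ)/def2-SVP in the gas phase and a barrier is counted from the separated molecules. Start from the two ends: the step comes to a -32.3 kcal/mol reaction energy at ωB97M-V/def2-TZVP//B3LYP-D3(BJ)/def2-SVP in the gas phase, in electronic energy, between the separate, relaxed molecules of the two sides. How high is the climb, and how much does the answer hang on the method? On the geometries optimised at B3LYP-D3(BJ)/def2-SVP, the saddle point's and those of the minima on both sides, the barrier in electronic energy above the separated molecules in the gas phase comes to 17.1 kcal/mol at B3LYP-D3(BJ)/def2-SVP, 25.3 kcal/mol at B3LYP/6-31G(d), 16.0 kcal/mol at B3LYP-D3(BJ)/6-31G(d), 20.2 kcal/mol at B3LYP-D3(BJ)/def2-TZVP and 22.7 kcal/mol at ωB97M-V/def2-TZVP. The blind forecast of 18.5 kcal/mol for the barrier in electronic energy above the separated molecules at ωB97M-V/def2-TZVP//B3LYP-D3(BJ)/def2-SVP in the gas phase was 4.2 kcal/mol too low.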